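The problem as it is set: propane and a formyl hydrazine exchange partners, `C[CH2:9]C.N[N:3](O)[CH:1]=O>>C[CH:9](C)[CH:1]=O.N[NH:3]O`. How high is the barrier, and which of C9-H9 and C9-C1 is further along at the transition state? The convention for the answer comes next. The energies are electronic energies at B3LYP-D3/TZVP in the gas phase, each side as the set optimised it, each molecule on its own: the energies and the saddle point come from the RGD1 data set, which assigned the saddle point to this reaction with a trained classifier and reports no path followed from it at a DFT level. Ours are the bond orders (Wiberg, IAO basis) and the IAO charges, at B3LYP-D3(BJ)/def2-SVP on the set's geometries.

I begin with the drawn structures. In the reactants C9 carries two methyl groups and H9. N3 carries an amino group, a hydroxyl group and the formyl carbon C1. In the products C9 is bonded to C1, and the former H9 sits on N3. That gives me four changes: C9-C1 forms, H9-N3 forms, C9-H9 breaks, N3-C1 breaks. The reacting atoms form a ring of four atoms at the transition state. I commit to that picture.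

Now the height. The forecaster reasoned that an exchange of two sigma bonds in so tight a ring gives poor overlap of the breaking bond with both new partners. It thought the two methyl groups on C9 would help only slightly. The forecaster judged the loss of amide-type conjugation between N3 and C1 to be costly, so it expected a very high barrier. For the geometry it expected the new carbon-carbon contact to be long. It expected the bond from N3 to C1 to be stretched well beyond normal but not severed.

I turn to the computed energies. The saddle point has a barrier above the separate reactants that comes to 68.0 kcal/mol. On the height: the blind forecast of 80.0 kcal/mol for the barrier lies 12.0 kcal/mol over the calculated value. The products give a reaction energy that comes to 11.8 kcal/mol. For the back reaction I note a reverse barrier of 56.2 kcal/mol above the separate products.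

Next the ring itself. The optimised structure has C9-C1 at 2.10 Å and H9-N3 at 1.25 Å and C9-H9 at 1.47 Å and N3-C1 at 1.59 Å at the transition state. The forecast of 2.15 Å for C9-C1 is 0.05 Å longer than the calculated value and counts as a hit. For the breaking bond at the formyl carbon, the forecast of 1.90 Å for N3-C1 is 0.31 Å longer than the calculated value.

How far has each bond at C9 come? In shares of bond order, C9-H9 has made 69% of its change in bond order, and C9-C1 has made 42% of its change in bond order. C9-H9 is further along than C9-C1 at the transition state.

In short: a barrier of 68.0 kcal/mol above the separate reactants at B3LYP-D3/TZVP; C9-H9 further along than C9-C1 at the transition state.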